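Question: for the step `COC(=O)C[N+:6]([CH-:8][C:2](C)=[CH2:3])=[CH2:4]>>COC(=O)C[N:6]1[CH:8]=[C:2](C)[CH2:3][CH2:4]1`, which bonds change, what sits at the reacting atoms on each side, and what margin belongs to a further step of its class?

As drawn, from left to right, this step is a 1,5-electrocyclisation of a C-vinyl azomethine ylide.

C4-C3 has to be made as a new bond, and no bond breaks. N6-C4 drops to a single bond. C2-C3 drops to a single bond. C8-C2 rises to a double bond.

The reactant is an open chain with two formal charges: N6 is positive, and C8, which bears one hydrogen, is negative. N6 holds a double bond to C4, a methylene end, and a single bond to C8. C8 is joined to C2, and C2 carries a methyl group and a double bond to C3, the other methylene end. The third substituent on N6 is a methylene group linked to a methyl ester group.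

The product carries no formal charge. It is a five-membered ring with one nitrogen. Its ring runs N6, C8, C2, C3, C4 and back to N6. C2, bearing the methyl group, is a carbon of the ring double bond, and the ester side chain stands on the ring nitrogen N6.

A reaction energy is the difference between the reactant and the product, each at its lowest located minimum; the two levels differ in how the energy is computed, not in the structures: the geometries are those of B3LYP-D3(BJ)/def2-SVP; the energies are electronic, in the gas phase. The reaction energy of this step is -41.4 kcal/mol at B3LYP-D3(BJ)/def2-SVP, -37.9 kcal/mol at B3LYP-D3(BJ)/def2-TZVP: the reaction energy shifts by +3.5 kcal/mol. Among the 169 steps counted for this class, shifts run from +2.3 kcal/mol to +3.8 kcal/mol in eight cases of ten, with a median of +2.8 kcal/mol; among those counted, this step lies inside that span. Given a further step of the class, the estimate of the reaction energy at B3LYP-D3(BJ)/def2-TZVP is the value at B3LYP-D3(BJ)/def2-SVP plus 2.8 kcal/mol; 1.0 kcal/mol is the margin, that span's farthest reach from its median; the margin tells how well the one level can stand in for the other in this class, not how accurate either is. For this step the rule yields -41.4 kcal/mol plus 2.8 kcal/mol, that is -38.6 kcal/mol; at B3LYP-D3(BJ)/def2-TZVP the calculation gives -37.9 kcal/mol; the difference, 0.7 kcal/mol, is inside the margin; the rule aside, 3.5 kcal/mol separates the value at B3LYP-D3(BJ)/def2-SVP from the value at B3LYP-D3(BJ)/def2-TZVP.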